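Both partners can be read directly from their drawn structures. In `[H]/[N:4]=[CH:1]/C=C` the imine carbon C1 carries one hydrogen and a vinyl group, and its doubly bonded neighbour N4 carries one hydrogen. In `[NH2:3][CH:9]=[CH2:7]` the amino nitrogen N3 bears two hydrogens, one of them H3, and is attached to C9, which is doubly bonded to the terminal methylene carbon C7. The product `[H]/[N:3]=[CH:9]/[CH2:7][CH:1](C=C)[NH2:4]` retains the vinyl group on C1 unchanged, now beside an amino group at N4 and a methylene link at C7.

Comparing the two sides gives the bookkeeping. C7-C1 forms, joining the two molecules. H3-N4 forms, and N3-H3 breaks, so one hydrogen passes from one nitrogen to the other. Within the skeleton, C9-C7 drops to a single bond, N3-C9 rises to a double bond, and C1-N4 drops to a single bond. The atoms involved are C1, N4, H3, N3, C9 and C7, and in the transition state they form a ring of six atoms.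

The drawings leave several matters open. Does the path pass through one stage or through several? Where on it does the transition state lie? How do the hydrogen transfer and the carbon-carbon bond compare there? How high is the barrier?

Two conventions are needed to take these up: the bond orders are of Wiberg's kind, in the IAO basis and the charges are IAO charges. On the overall form, the calculation finds that the path has a single stage. As to location, the transition state lies at 25% of the stretch of the path in which the bonds change, and judged by how far the bond changes have come, the transition state is central.

The comparison of the bonds at the saddle point comes next. For the two bonds to the moving hydrogen, the calculation finds that at the transition state, N3-H3 and H3-N4 are about equally far along. Set against the link between the two carbons, at the transition state, H3-N4 is further along than C7-C1.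

For the energies, the level is B3LYP-D3(BJ)/def2-SVP in the gas phase and the energies are given in electronic energy, unless something else is named; a barrier is counted from the complex of the two partners. The climb to the saddle point comes out as a barrier of 23.4 kcal/mol in electronic energy above the complex of the two partners at B3LYP-D3(BJ)/def2-SVP in the gas phase. A single-point evaluation on the same geometry yields a barrier of 28.7 kcal/mol in electronic energy above the complex of the two partners at ωB97M-V/def2-TZVP//B3LYP-D3(BJ)/def2-SVP in the gas phase.

Beyond the saddle point, what there is to look at is the position of H3 between its two nitrogens and the separation of C7 from C1. The calculation shows that at 50% of the stretch of the path in which the bonds change the electronic energy at B3LYP-D3(BJ)/def2-SVP in the gas phase is 15.8 kcal/mol above the complex of the two partners, with C7-C1 at 2.12 Å (bond order 0.59), H3-N4 at 1.04 Å (0.80), N3-H3 at 1.80 Å (0.11).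

What remains to inspect is the product end of the stretch. There the quantities of interest are the length of the carbon-carbon link, the distance of H3 from the nitrogen it has left, and the energy relative to the starting complex. According to the calculation, at 99% of that stretch the energy is -3.5 kcal/mol, with C7-C1 at 1.60 Å (bond order 0.91), H3-N4 at 1.03 Å (0.89), N3-H3 at 2.15 Å (0.04).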